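In `CC[C@:1]1([C:7]#[N:3])[O:2][CH2:5]1` the carbon C1 belongs to a three-membered ring with O2 and the methylene carbon C5, and it carries two further groups: an ethyl chain and a cyano group made of C7 and N3. The nitrogen N3 is thus separated from C5 by two atoms, C7 and C1. The product `CC[C:1]1=[C:7]=[N:3][CH2:5][O:2]1` is a five-membered ring that runs through C1, C7, N3, C5 and O2; the ethyl chain still stands on C1. Reading one drawing against the other names the bonds involved. C5-N3 forms, which ties the methylene carbon to the end of the former cyano group. C1-C5 breaks, which opens the small ring while O2 keeps both of its neighbours. The triple bond C7-N3 drops to a double bond, and C1 and C7 are drawn with a double bond between them, so that C7 stands between two double bonds inside the new ring. The whole change is written as `CC[C@:1]1([C:7]#[N:3])[O:2][CH2:5]1>>CC[C:1]1=[C:7]=[N:3][CH2:5][O:2]1`.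

The saddle point of this step and the minima on both sides of it were optimised at B3LYP-D3(BJ)/def2-SVP, and every other level enters as a single point on those structures. How high is the barrier of such a rearrangement, and how does the number differ from one level to another? For what comes next, energies are given in electronic energy at B3LYP-D3(BJ)/def2-SVP in the gas phase, unless something else is named, and a barrier is counted from the minimum at the reactant end of the path. At the level of the geometries themselves the step has a 95.6 kcal/mol barrier in electronic energy above the minimum at the reactant end of the path at B3LYP-D3(BJ)/def2-SVP in the gas phase, and the product end is reached with a 47.0 kcal/mol reaction energy in electronic energy between the minima at the two ends of the path at B3LYP-D3(BJ)/def2-SVP in the gas phase.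

What does the closely related level without the added correction term give on the same structures? The single points yield a 96.1 kcal/mol barrier in electronic energy above the minimum at the reactant end of the path at B3LYP/def2-SVP//B3LYP-D3(BJ)/def2-SVP in the gas phase, along with a 46.8 kcal/mol reaction energy in electronic energy between the minima at the two ends of the path at B3LYP/def2-SVP//B3LYP-D3(BJ)/def2-SVP in the gas phase. Set against the level of the geometries, going from B3LYP-D3(BJ)/def2-SVP to B3LYP/def2-SVP//B3LYP-D3(BJ)/def2-SVP, in electronic energy in the gas phase, moves the barrier, counted from the minimum at the reactant end of the path, by 0.5 kcal/mol, which counts as about the same.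

The remaining level differs in both parts of its name. Its single points lead to a 95.2 kcal/mol barrier in electronic energy above the minimum at the reactant end of the path at ωB97M-V/def2-TZVP//B3LYP-D3(BJ)/def2-SVP in the gas phase, and between the two ends of the path they leave a 47.7 kcal/mol reaction energy in electronic energy between the minima at the two ends of the path at ωB97M-V/def2-TZVP//B3LYP-D3(BJ)/def2-SVP in the gas phase. As for the barrier, going from B3LYP-D3(BJ)/def2-SVP to ωB97M-V/def2-TZVP//B3LYP-D3(BJ)/def2-SVP, in electronic energy in the gas phase, moves the barrier, counted from the minimum at the reactant end of the path, by 0.4 kcal/mol, which counts as about the same.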